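Start with the groups on and next to the reacting atoms, as drawn in `CS[c:6]1o[cH:2][cH:5][cH:1]1.C1CC1[CH:9]=[O:3]>>CS[C@@:6]12O[C@@H:2]([CH:5]=[CH:1]1)[O:3][C@H:9]2C1CC1`. The step drawn here, read from left to right, is a hetero-Diels-Alder reaction of a diene with a heterodienophile.

The diene is `CS[c:6]1[cH:1][cH:5][cH:2]o1`, a furan ring of five atoms, and its two ends are C6 and C2. What sits on C6? A methylthio group, joined through its sulfur, beside the ring oxygen and C1; this carbon carries no hydrogen. C2, the other end, carries one hydrogen and is bonded to the same ring oxygen. The two inner carbons, C1 and C5, carry one hydrogen each. The heterodienophile is `[O:3]=[CH:9]C1CC1`, an aldehyde: C9 carries one hydrogen and a cyclopropyl ring of three carbons, and it is double-bonded to O3.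

Which end meets which atom? As drawn, C6 meets the aldehyde carbon C9, and C2 meets the oxygen O3. Two bonds form: C6-C9 and C2-O3. And what becomes of the drawn double bonds? C9-O3 drops to a single bond. C6-C1 drops to a single bond, C5-C2 drops to a single bond, and C1-C5 rises to a double bond.

What is new in the product `CS[C@@:6]12[CH:1]=[CH:5][C@@H:2]([O:3][C@H:9]1C1CC1)O2`? A six-membered ring of C6, C1, C5, C2, O3 and C9, with the former furan oxygen as a bridge between C6 and C2. C6 now bears the methylthio group and C9, C2 bears O3 and its hydrogen, and C9 keeps its hydrogen and cyclopropyl ring.

At the saddle point the reacting atoms form a ring of six atoms, and the shape is endo.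

Both barriers are electronic energies in the gas phase, counted from the separated molecules, on geometries from B3LYP-D3(BJ)/def2-SVP. This step's barrier reads 26.8 kcal/mol at B3LYP-D3(BJ)/def2-SVP and 27.8 kcal/mol at ωB97M-V/def2-TZVP, a move by +1.0 kcal/mol. Its class, 638 steps computed alike, has a median of +5.2 kcal/mol for that change, with eight of ten from +1.3 kcal/mol to +9.4 kcal/mol: this step lies under the lower end of that span. For a next step of this class computed alike: add the class's median to the barrier at B3LYP-D3(BJ)/def2-SVP and allow for 4.2 kcal/mol: so near the sum came to the barrier at ωB97M-V/def2-TZVP in eight of ten or more of these steps. For this step the sum is 32.0 kcal/mol and the barrier at ωB97M-V/def2-TZVP 27.8 kcal/mol: 4.2 kcal/mol apart, within the allowance.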